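Let us put the step on the board, `COC(=O)[C@H]1C[C@:1]2(C)[N:7]=[N:3][C@H:8]1[N:4]=[N:9]2>>COC(=O)[C@H]1C[C:1](C)=[N:7][N:3]=[CH:8]1.[N:4]#[N:9]`, and name the bonds: C1-N9 breaks and N4-C8 breaks. The bonds that stay change their order: C1-N7 rises to a double bond, C8-N3 rises to a double bond, N9-N4 rises to a triple bond, and N3-N7 drops to a single bond.

As drawn, from left to right, this step is a retro-Diels-Alder loss of dinitrogen from the bicyclic adduct of an azine and an alkene.

Let us look at what the drawing holds. C1 carries the methyl group, C8 carries a hydrogen, and three bridges of two atoms each join them: N7 and N3, N9 and N4, and a pair of carbons, one of which bears the ester group. When N4 and N9 have left as dinitrogen, a six-membered ring remains, with C1, N7, N3 and C8 in it.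

We work from one set of geometries: the saddle point and the minima on both sides are optimised at B3LYP-D3(BJ)/def2-SVP, and every other level we take up is a single point on those geometries. We have three questions to put to each level. How high is the saddle point above the bicyclic reactant? How much energy separates the two sides? And what is the shift in the barrier against the geometries' own level?

The level is B3LYP-D3(BJ)/def2-SVP in the gas phase and the energies are given in electronic energy, unless something else is named; a barrier is counted from the reactant at its lowest located minimum. We begin there, and the calculation gives a barrier of 9.3 kcal/mol in electronic energy above the reactant at its lowest located minimum at B3LYP-D3(BJ)/def2-SVP in the gas phase. Across the step we write down a reaction energy in electronic energy between the separate, relaxed molecules of the two sides at B3LYP-D3(BJ)/def2-SVP in the gas phase that comes to -33.0 kcal/mol.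

Next on the board is M06-2X/6-31G(d), with the coordinates left as they are. The step carries a barrier of 11.9 kcal/mol in electronic energy above the reactant at its lowest located minimum at M06-2X/6-31G(d)//B3LYP-D3(BJ)/def2-SVP in the gas phase. For the two sides we have a reaction energy in electronic energy between the separate, relaxed molecules of the two sides at M06-2X/6-31G(d)//B3LYP-D3(BJ)/def2-SVP in the gas phase that comes to -32.6 kcal/mol. What is the shift?

In electronic energy in the gas phase, the change from B3LYP-D3(BJ)/def2-SVP to M06-2X/6-31G(d)//B3LYP-D3(BJ)/def2-SVP raises the barrier, counted from the reactant at its lowest located minimum, by 2.6 kcal/mol.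

Then we turn to another functional, with its own basis set, ωB97X-D/6-311+G(d,p). This one brings a barrier of 12.7 kcal/mol in electronic energy above the reactant at its lowest located minimum at ωB97X-D/6-311+G(d,p)//B3LYP-D3(BJ)/def2-SVP in the gas phase. Between the two sides stands a reaction energy in electronic energy between the separate, relaxed molecules of the two sides at ωB97X-D/6-311+G(d,p)//B3LYP-D3(BJ)/def2-SVP in the gas phase that comes to -35.0 kcal/mol. We ask for the shift once again.

In electronic energy in the gas phase, the change from B3LYP-D3(BJ)/def2-SVP to ωB97X-D/6-311+G(d,p)//B3LYP-D3(BJ)/def2-SVP raises the barrier, counted from the reactant at its lowest located minimum, by 3.4 kcal/mol.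

The next level keeps that functional and changes the basis set. Here the step has a barrier of 12.6 kcal/mol in electronic energy above the reactant at its lowest located minimum at ωB97X-D/def2-TZVP//B3LYP-D3(BJ)/def2-SVP in the gas phase. For the two sides we note a reaction energy in electronic energy between the separate, relaxed molecules of the two sides at ωB97X-D/def2-TZVP//B3LYP-D3(BJ)/def2-SVP in the gas phase that comes to -36.6 kcal/mol. One shift remains to write on the board.

In electronic energy in the gas phase, the change from B3LYP-D3(BJ)/def2-SVP to ωB97X-D/def2-TZVP//B3LYP-D3(BJ)/def2-SVP raises the barrier, counted from the reactant at its lowest located minimum, by 3.3 kcal/mol.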